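Nothing here is taken on trust. Begin with the ring of five atoms in which the bonds change, and read it off the reaction as drawn: `C/[N:6]=[N+:8](\C)[N-:2]C(=O)C(F)(F)F.[CH2:7]=[CH2:3]>>C[N:6]1[N:8](C)[N:2](C(=O)C(F)(F)F)[CH2:3][CH2:7]1`.

Walk round that ring atom by atom. N6, N8 and N2 form a chain of three nitrogen atoms, and C3 and C7 are the two carbon atoms of the alkene `[CH2:7]=[CH2:3]`. N6 bears a methyl group and is drawn with a double bond to N8. N8 bears a second methyl group and the formal positive charge. N2 bears the formal negative charge and a carbonyl group, and that carbonyl group carries the trifluoromethyl group. C3 and C7 are methylene ends joined by a double bond, and each bears two hydrogens.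

Two bonds form: N6-C7 at one end of the chain and N2-C3 at the other. The product `C[N:6]1[CH2:7][CH2:3][N:2](C(=O)C(F)(F)F)[N:8]1C` has a five-membered ring made of three nitrogen atoms in a row and two carbon atoms. In that ring C7 is bonded to N6, C3 is bonded to N2, and C3 and C7 stay bonded to each other. N6-N8 drops to a single bond, and C7-C3 drops to a single bond.

As drawn, from left to right, this step is a 1,3-dipolar cycloaddition of an azimine to an alkene.

Two conventions need fixing for all that comes next. Unless something else is named, an energy here is an electronic energy at B3LYP-D3(BJ)/def2-SVP in the gas phase, and a barrier is counted from the complex of the two partners. Bond orders are Wiberg bond orders in the IAO basis and charges are IAO charges.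

How long are N6-C7 and N2-C3 near the start of the stretch in which they change? At 4% of the stretch of the path in which the bonds change the electronic energy at B3LYP-D3(BJ)/def2-SVP in the gas phase is 3.0 kcal/mol above the complex of the two partners, with N6-C7 at 2.65 Å (bond order 0.07), N2-C3 at 2.66 Å (0.06).

Two new bonds in one ring invite a challenge. Do N6-C7 and N2-C3 change together, or one after the other? Along the path N6-C7 and N2-C3 change together. Where exactly does each reach half of its change? N6-C7 reaches half of its change at 58% of the stretch of the path in which the bonds change, and N2-C3 reaches half of its change at 61% of that stretch.

Now the saddle point. Where does the transition state lie? The transition state comes at 49% of that stretch. Is N6-C7 or N2-C3 in front at that point? At the transition state, N6-C7 and N2-C3 are about equally far along. And how far have the two got by their bond orders? The two forming bonds have made 36% of their change in bond order at the transition state, on average: by that measure (under 40% early, over 60% late) it is early; where it lies on the way, in per cent of the stretch, is another measure.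

How high is the climb? The calculation gives a 10.0 kcal/mol barrier in electronic energy above the complex of the two partners at B3LYP-D3(BJ)/def2-SVP in the gas phase. Beside it stands a 14.4 kcal/mol barrier in electronic energy above the complex of the two partners at ωB97M-V/def2-TZVP//B3LYP-D3(BJ)/def2-SVP in the gas phase.

What separates N6 from C7, and N2 from C3, at the top? At 49% of the stretch of the path in which the bonds change the electronic energy at B3LYP-D3(BJ)/def2-SVP in the gas phase is 10.0 kcal/mol above the complex of the two partners, with N6-C7 at 2.13 Å (bond order 0.38), N2-C3 at 2.17 Å (0.33).

The point at 49% of that stretch is not the path's end: its energy stands 47.8 kcal/mol above the minimum at the product end of the path. Next comes a reaction energy in electronic energy between the minima at the two ends of the path at B3LYP-D3(BJ)/def2-SVP in the gas phase that comes to -37.8 kcal/mol.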